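In `[H]/N=[C:6]1\[CH-:7][CH2:9][N+:3]1(N)N>>[H]/N=[C:6](\[CH:7]=[CH2:9])[N:3](N)N`, N3-C9 has to break and C7-C9 has to rise to a double bond: how far apart do the barriers of this step lie in two kinds of calculation, and what is to be allowed for on a next step of its class?

Sorted by what happens to the bonds, this step stands with steps that start from one molecule, from a public data set, recomputed alike, in which likewise a carbon-nitrogen bond breaks and a carbon-carbon single bond becomes a double bond. Membership goes by the changing bonds and by which of them share an atom, not by what else the molecule bears; the largest member has 10 non-hydrogen atoms.

The reactant `[H]/N=[C:6]1\[CH-:7][CH2:9][N+:3]1(N)N` is a neutral molecule with two formal charges, built on a four-membered ring of N3, C6, C7 and C9. N3 carries the positive charge; it is bonded to C6 and C9 within the ring and bears two amino groups outside it, four single bonds in all. C6 stands between N3 and C7 and carries an imine group outside the ring, a double bond to a nitrogen that bears one hydrogen. C7 carries the negative charge and one hydrogen. C9 is a methylene carbon between C7 and N3, and the two bonds named above share this atom. The product `[H]/N=[C:6](\[CH:7]=[CH2:9])[N:3](N)N` is an open chain: the ring is gone, and C7 and C9 make up a vinyl group on C6, with one hydrogen on C7 and two on C9. N3 is now a neutral nitrogen with three single bonds, to C6 and the two amino groups, and C7 bears no formal charge.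

The geometries come from B3LYP-D3(BJ)/def2-SVP; the barriers, electronic energies in the gas phase, count from the minimum at the reactant end of the path. 13.4 kcal/mol at B3LYP/def2-SVP, 13.7 kcal/mol at B3LYP-D3(BJ)/def2-SVP: this step's barrier moves by +0.3 kcal/mol between the two. Of its class 87 steps are computed alike: for them that move has a median of +0.2 kcal/mol, and eight of ten lie between -0.1 kcal/mol and +0.5 kcal/mol: this step lies inside that span. In the median the class hardly moves, by +0.2 kcal/mol: what matters is the allowance; the barrier at B3LYP-D3(BJ)/def2-SVP of a next step computed alike is estimated by its barrier at B3LYP/def2-SVP with the class's median added, give or take 0.3 kcal/mol: eight of ten or more of the counted steps lay inside. Left as it stands, this step's 13.4 kcal/mol at B3LYP/def2-SVP lies 0.3 kcal/mol from its barrier at B3LYP-D3(BJ)/def2-SVP; adding the median gives 13.6 kcal/mol and leaves 0.1 kcal/mol: within the allowance. The 87 steps counted include this step.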